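Let us start at the reactant end of the path, with every bond still as drawn. On the board we have `C[C-:5](C)[N+:4]([C:7](=O)O)=[CH2:3]`. The nitrogen N4 carries a formal positive charge and three partners: the methylene carbon C3, to which it is drawn doubly bonded, the carboxyl carbon C7, and the carbon C5. That carbon C5 holds two methyl groups and a formal negative charge. Next to it we draw the product, `C[C:5](C)([C:7](=O)O)[N:4]=[CH2:3]`. Here the carboxylic acid group stands on C5, both formal charges are gone, and N4 keeps C3 as its doubly bonded partner.

What has to happen is read directly off the two drawings. The bond C5-C7 forms. The bond C7-N4 breaks. The acid group moves from the nitrogen to the neighbouring carbon, so C5, N4 and C7 make up a three-membered ring at the transition state, while C3 stands outside that ring.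

We write our questions in the corner of the board. Where on the path does the transition state lie? How far has each of the two bonds come when we get there? Does the path pass through one stage or through several? And how high is the climb?

Two conventions go up next, and then we walk. For every energy we write from now on, the level is B3LYP-D3(BJ)/def2-SVP in the gas phase and the energies are given in electronic energy, unless something else is named; a barrier is counted from the minimum at the reactant end of the path. For the bonds, bond orders are Wiberg bond orders in the IAO basis and charges are IAO charges.

Now we follow C7 on its way and stop at a point on the way up, with our eyes on its distance to C5 and on its hold on N4. There, 25% into the stretch of the path in which the bonds change, the electronic energy at B3LYP-D3(BJ)/def2-SVP in the gas phase stands at 19.9 kcal/mol above the minimum at the reactant end of the path; C5-C7 is 2.02 Å long (bond order 0.25), C7-N4 is 1.46 Å long (0.86).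

The next thing to look for is the top of the profile. In the calculation, the transition state lies at 37% of the stretch of the path in which the bonds change. What do the two bonds look like at that place? The computed bond orders say that at the transition state, C5-C7 is further along than C7-N4. As for the character of the saddle point, judged by how far the bond changes have come, the transition state is early.

We go over the top and stop once again, and we ask the same two things of C7: how close is it to C5 now, and what is left of its link to N4? On this side of the summit, 49% into the stretch of the path in which the bonds change, the electronic energy at B3LYP-D3(BJ)/def2-SVP in the gas phase stands at 19.4 kcal/mol above the minimum at the reactant end of the path; C5-C7 is 1.79 Å long (bond order 0.57), C7-N4 is 1.58 Å long (0.62).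

Is there a resting place anywhere between the two ends, a minimum in which C7 is held by both atoms? For the whole stretch, the path runs in one stage.

That leaves the height of the climb. The path itself shows a barrier in electronic energy above the minimum at the reactant end of the path at B3LYP-D3(BJ)/def2-SVP in the gas phase that comes to 21.3 kcal/mol. With the energy taken again on the same geometries, we write beside it a barrier in electronic energy above the minimum at the reactant end of the path at ωB97M-V/def2-TZVP//B3LYP-D3(BJ)/def2-SVP in the gas phase that comes to 20.7 kcal/mol.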